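Which bonds does this step cut, and what stands on each side of it? In the reaction `CO[C@@:6]12[CH:9]=[CH:11][C@@H:5]([O:7][C:2]1=O)[C:3](C)=[CH:1]2>>CO[c:6]1[cH:9][cH:11][cH:5][c:3](C)[cH:1]1.O=[C:2]=[O:7]`, a methoxy group sits on C6, which also carries the carbonyl carbon C2, and a methyl group sits on C3, the neighbour of C5. The step drawn here, read from left to right, is a retro-Diels-Alder loss of carbon dioxide from the bicyclic adduct of a 2-pyrone and an alkyne. The reactant is one bicyclic molecule with C6 and C5 as its bridgeheads. Three bridges join them: the alkene carbons C9 and C11, the alkene carbons C1 and C3, and the ester link of C2 and O7. C5 bears one hydrogen, and C2 bears a carbonyl oxygen beside O7. The product side holds two molecules. Two bonds break, C6-C2 and C5-O7, and no new bond joins atoms that were apart. The bridge of C2 and O7 departs with the carbonyl oxygen as carbon dioxide, in which O7-C2 rises to a double bond. The other product is a substituted benzene: C6, C9, C11, C5, C3 and C1 form its ring, with C1 standing between the two substituted carbons. In that ring C6-C9, C6-C1, C11-C5 and C5-C3 gain double-bond character, whereas C9-C11 and C1-C3, drawn double in the reactant, become bonds of the benzene ring. Each reaction energy is taken between the separate, relaxed molecules of the two sides; the geometries come from B3LYP-D3(BJ)/def2-SVP and stay the same at both levels; electronic energies in the gas phase are used throughout. The reaction energy of this step is -50.2 kcal/mol at M06-2X/def2-TZVP, -47.5 kcal/mol at ωB97M-V/def2-TZVP, a shift of +2.7 kcal/mol. For this class (367 counted steps), the shift has its median at +2.7 kcal/mol; +2.4 kcal/mol to +3.2 kcal/mol holds eight of ten; this step is among those counted and lies inside that span. For a further step of this class, the class's rule gives that step's reaction energy at ωB97M-V/def2-TZVP as the one at M06-2X/def2-TZVP plus 2.7 kcal/mol, give or take 0.5 kcal/mol, that span's farthest reach from its median; what the margin covers is the shift's spread among the counted steps, not the error of either level. On this step -50.2 kcal/mol plus 2.7 kcal/mol gives -47.5 kcal/mol, which is the value computed at ωB97M-V/def2-TZVP to the tenth.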